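Question: for the step `C/[CH:4]=[C:1](\N)[CH3:3].[H]/[N:7]=[C:9](\C)N>>C[CH:4]([C:1](N)=[CH2:3])[C:9](C)(N)[NH2:7]`, how high is the barrier, and how does the number depend on the level at which it is evaluated?

Answer. Start with the groups around the reacting atoms. In `C/[CH:4]=[C:1](\N)[CH3:3]`, C1 carries an amino group and the methyl carbon C3, which holds H3; C4, joined to C1 by a double bond, carries a methyl group and one hydrogen. In `[H]/[N:7]=[C:9](\C)N`, C9 carries a methyl group and an amino group and is joined by a double bond to N7, which holds one hydrogen.

The product `C[CH:4]([C:1](N)=[CH2:3])[C:9](C)(N)[NH2:7]` tells which bonds change. C9-C4 forms and N7-H3 forms, while C3-H3 breaks. C1-C4 drops to a single bond, C3-C1 rises to a double bond, and C9-N7 drops to a single bond. At the saddle point the reacting atoms C4, C1, C3, H3, N7 and C9 form a ring of six atoms.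

What does this reorganisation cost, and what does each level say about the cost? A convention comes before any number: the level is B3LYP-D3(BJ)/def2-SVP in the gas phase and the energies are given in electronic energy, unless something else is named; a barrier is counted from the separated molecules. The saddle point and the minima on both sides were optimised at the level just named, and the other levels are single points on those structures.

At the geometry's own level, the calculation finds a 27.7 kcal/mol barrier in electronic energy above the separated molecules at B3LYP-D3(BJ)/def2-SVP in the gas phase. Next in the list of levels comes the one that keeps the basis set, with a 37.3 kcal/mol barrier in electronic energy above the separated molecules at B3LYP/def2-SVP//B3LYP-D3(BJ)/def2-SVP in the gas phase. As a difference, set against B3LYP-D3(BJ)/def2-SVP, B3LYP/def2-SVP//B3LYP-D3(BJ)/def2-SVP raises the barrier, counted from the separated molecules, by 9.6 kcal/mol, both in electronic energy in the gas phase. The remaining level yields a 36.4 kcal/mol barrier in electronic energy above the separated molecules at ωB97M-V/def2-TZVP//B3LYP-D3(BJ)/def2-SVP in the gas phase. For this last comparison, set against B3LYP-D3(BJ)/def2-SVP, ωB97M-V/def2-TZVP//B3LYP-D3(BJ)/def2-SVP raises the barrier, counted from the separated molecules, by 8.8 kcal/mol, both in electronic energy in the gas phase.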